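Start with the bonds that have to be made and broken, and name them by their atom labels as you read this reaction: `[BH3-:4][NH3+:8].Fc1c(F)c(F)c([C:7](C(F)F)=[O:9])c(F)c1F>>[BH2:4][NH2:8].Fc1c(F)c(F)c([C@H:7](C(F)F)[OH:9])c(F)c1F`. As drawn, from left to right, this step is a transfer of two hydrogens from an amine borane to a carbonyl group.

What do you have on the left? One molecule is a boron atom, B4, joined to a nitrogen atom, N8. B4 carries three hydrogens, one of them H4, and a formal negative charge. N8 carries three hydrogens, one of them H8, and a formal positive charge. The other molecule is a ketone. Its carbonyl carbon, C7, is double-bonded to the oxygen O9 and carries two further groups. One is a difluoromethyl group. The other is a six-membered carbon ring joined to C7 through one ring atom, with a fluorine on each of the five remaining ring atoms.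

Which bonds break? Look at the two named hydrogens: H8-N8 breaks on the nitrogen side, and B4-H4 breaks on the boron side. Where do those hydrogens end up? H8 goes to the oxygen, where H8-O9 forms, and H4 goes to the carbonyl carbon, where H4-C7 forms. All four changes belong to the same step. Between the two reacting atoms of the ketone, C7-O9 drops to a single bond. None of the carbon-fluorine bonds changes.

What is new on the right? O9 now bears the former H8 as a hydroxyl group of an alcohol, and C7 bears the former H4, O9, the ring and the difluoromethyl group, drawn with a defined configuration. In the other product, B4 and N8 each bear two hydrogens and no formal charge.

On geometries from B3LYP-D3(BJ)/def2-SVP throughout: electronic energies in the gas phase, with barriers from the complex of the two partners. At M06-2X/def2-TZVP the saddle point lies 1.4 kcal/mol below the separated molecules and above the complex to which they first bind, 9.4 kcal/mol below them: the barriers here count from that complex. At M06-2X/def2-TZVP this step's barrier is 8.0 kcal/mol, at ωB97M-V/def2-TZVP 10.2 kcal/mol: a move by +2.2 kcal/mol. Its class, 155 steps computed alike, has a median of +2.3 kcal/mol for that change, with eight of ten from +1.7 kcal/mol to +2.9 kcal/mol: this step lies inside that span. Add the class's median to a barrier at M06-2X/def2-TZVP: in eight of ten or more of these steps the sum lay within 0.6 kcal/mol of the barrier at ωB97M-V/def2-TZVP; on a next step of the class allow for as much. This step's own sum, 10.3 kcal/mol, misses its barrier at ωB97M-V/def2-TZVP by 0.1 kcal/mol: within the allowance; taken as it is, the barrier at M06-2X/def2-TZVP misses that at ωB97M-V/def2-TZVP by 2.2 kcal/mol; this step is one of the 155 steps counted.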